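`C[C:6](=[CH2:8])[CH-:2][N+:7](c1ccc(C#N)cc1)=[CH2:9]>>C[C:6]1=[CH:2][N:7](c2ccc(C#N)cc2)[CH2:9][CH2:8]1`

`C[Si](C)(C)C[N+:7]([CH-:2][C:6](C)=[CH2:8])=[CH2:9]>>C[Si](C)(C)C[N:7]1[CH:2]=[C:6](C)[CH2:8][CH2:9]1`

The two reactions drawn here belong to one class: read from left to right, each is a 1,5-electrocyclisation of a C-vinyl azomethine ylide.

The 4-cyanophenyl member and the (trimethylsilyl)methyl member share the same open chain of five atoms. C8 is a methylene end, double-bonded to C6, and C6 carries a methyl group. C6 is joined to C2, which has one hydrogen and the formal negative charge. C2 is joined to N7, which has the formal positive charge and is double-bonded to C9, the other methylene end.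

The two methylene ends meet: the C9-C8 bond forms and closes the ring, and no bond breaks. In the same step C6-C8 drops to a single bond, N7-C9 drops to a single bond and C2-C6 rises to a double bond. Each product is a neutral five-membered ring of C2, C6, C8, C9 and N7, with the methyl group still on C6.

One group differs, and it sits on N7. In the 4-cyanophenyl member, N7 carries a benzene ring with a cyano group on the carbon opposite the point of attachment. In the (trimethylsilyl)methyl member, N7 carries a methylene joined to a silicon atom with three methyl groups. N7 keeps this group throughout, and it stands next to C9, one end of the new bond.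

At 1.0 kcal/mol or less a gap counts as too close to call; every barrier below is an electronic energy in the gas phase; the two barriers have the same kind of zero: the reactant at its lowest located minimum; each structure is the one optimised at B3LYP-D3(BJ)/def2-SVP, whatever the level of its energy.

The barriers at B3LYP/def2-SVP are 7.9 kcal/mol for the 4-cyanophenyl member and 12.5 kcal/mol for the (trimethylsilyl)methyl member: the 4-cyanophenyl member has the lower barrier, by 4.6 kcal/mol.

At B3LYP-D3(BJ)/def2-SVP the barrier is 7.4 kcal/mol for the 4-cyanophenyl member and 11.1 kcal/mol for the (trimethylsilyl)methyl member; the gap is 3.7 kcal/mol, and the lower barrier is the 4-cyanophenyl member's.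

The 4-cyanophenyl member's barrier moves by -0.5 kcal/mol from B3LYP/def2-SVP to B3LYP-D3(BJ)/def2-SVP, the (trimethylsilyl)methyl member's by -1.4 kcal/mol; the gap between the two, counted as the (trimethylsilyl)methyl member's barrier less the 4-cyanophenyl member's, changes from +4.6 kcal/mol to +3.7 kcal/mol, by 0.9 kcal/mol.

Across 123 counted pairs of 79 reactions in this class, the sizes of the moves have these medians: 0.2 kcal/mol for a barrier, 0.1 kcal/mol for a gap; for eight of ten gaps the move is 0.6 kcal/mol or less; 65 of the pairs have a gap that is called at B3LYP/def2-SVP: at B3LYP-D3(BJ)/def2-SVP the order is kept in 59 of these, turned round in none and too close to call in 6; the count takes in this pair too.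

With a further pair of the class in view, carry the gap over from B3LYP/def2-SVP to B3LYP-D3(BJ)/def2-SVP unchanged and allow 0.6 kcal/mol, which covers eight cases of ten; a barrier by itself moves by 0.2 kcal/mol in the median, at least twice as far as a gap (0.1 kcal/mol); the 0.6 kcal/mol comes from the spread of the gaps' moves and says nothing of the error of either level.

This pair's gap moves by 0.9 kcal/mol, beyond the allowance of 0.6 kcal/mol; the pair's order holds: the 4-cyanophenyl member has the lower barrier at B3LYP/def2-SVP and at B3LYP-D3(BJ)/def2-SVP.

How often such an estimate holds was counted on some computed cases of the class; for further cases it may hold less often.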